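For the step `C[C:5]#[N+:9][CH2-:2].C[C:8]#[C:3]c1cccc(C(F)(F)F)c1>>C[C:5]1=[N:9][CH2:2][C:3](c2cccc(C(F)(F)F)c2)=[C:8]1C`, which bonds are made and broken, and what barrier does the calculation find for it? None of the bonds in the drawing has to be broken; two have to be made, C5-C8 and C2-C3, both between carbon atoms. The step drawn here, read from left to right, is a 1,3-dipolar cycloaddition of a nitrile ylide to an alkyne. The nitrile ylide offers a three-atom chain: C5, N9 and C2. C5 carries a methyl group and is joined to N9 by a triple bond. N9 bears the formal positive charge. C2 is a methylene end with the formal negative charge, joined to N9 by a single bond. The alkyne has two different ends: C8 carries a methyl group, and C3 carries a phenyl ring with a trifluoromethyl group in the meta position. The drawing pairs the two methyl-bearing carbons, C5 and C8, and joins the methylene end to the aryl-bearing C3. The product holds a new five-membered ring of one nitrogen and four carbons. Its C8-C3 bond is a double bond, its former carbon-nitrogen triple bond is a double bond as well, C2 is a ring methylene, and the formal charges are gone. Barriers from the complex of the two partners, in electronic energy, in the gas phase, on geometries optimised at B3LYP-D3(BJ)/def2-SVP. The barrier of this step: 13.6 kcal/mol at B3LYP/def2-SVP; 11.2 kcal/mol at B3LYP-D3(BJ)/def2-SVP; the move, -2.4 kcal/mol. The 42 steps of its class computed alike show -1.7 kcal/mol in the median for that change, eight of ten between -2.8 kcal/mol and -0.5 kcal/mol: this step lies inside that span. The rule to carry over to a next step of this class computed alike: barrier at B3LYP/def2-SVP plus the class's median gives the barrier at B3LYP-D3(BJ)/def2-SVP, within 1.2 kcal/mol for eight of ten or more of the steps counted. Taken as it is, this step's barrier at B3LYP/def2-SVP misses the one at B3LYP-D3(BJ)/def2-SVP by 2.4 kcal/mol; adding the median gives 11.9 kcal/mol and leaves 0.7 kcal/mol: within the allowance. This step is itself among the 42 steps counted.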